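`c1ccc([N+:3](=[CH2:4])[O-:5])cc1.CS[C:1]#[C:2]C`

What does the group on C1 do to the barrier when a nitrone adds across an alkyne?

Start with the drawing, and take the methylthio member as the example: `c1ccc([N+:3](=[CH2:4])[O-:5])cc1.CS[C:1]#[C:2]C>>CS[C:1]1=[C:2](C)[O:5][N:3](c2ccccc2)[CH2:4]1`. The nitrone `[CH2:4]=[N+:3]([O-:5])c1ccccc1` is the same in all four members, with a phenyl group on N3, a methylene end at C4 and the oxygen O5. The alkyne always carries a methyl group on C2. The group that varies stands on C1: the methylthio group in `CC#CSC`, the methoxy group in `CC#COC`, the ethyl group in `CC#CCC` and the methoxymethyl group in `CC#CCOC`.

You can sort these by the atom joined to C1. The methylthio and methoxy groups attach through sulfur and oxygen. The ethyl and methoxymethyl groups attach through carbon, and in the methoxymethyl group that carbon separates C1 from the ether oxygen.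

Now the bonds. Two bonds form in the same step, C4-C1 and O5-C2, and at the transition state the reacting atoms make a ring of five atoms. C4-N3 drops to a single bond. C1-C2, a triple bond as drawn, is a double bond in the product. The varied group therefore sits directly on an atom that bonds to the methylene end of the nitrone, while C2 takes up the oxygen.

Before any numbers, here is what a forecaster expected from the structures alone. The forecaster thought that the ethyl and methoxymethyl groups would serve as the plain alkyl references. The forecaster reasoned that the methoxymethyl group would withdraw electrons mildly through its intervening carbon. It reasoned that the ether oxygen could also give a small electrostatic benefit near the nitrogen. That should put the methoxymethyl member a little below the ethyl member.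

The methoxy group was expected to donate strongly into the triple bond and push electron density onto C2. The forecaster reasoned that this polarization would run against the bond from the nucleophilic oxygen to C2. It also expected the conjugation of the alkyne to be lost on the way to the transition state, and it concluded that the methoxy member should have the highest barrier.

The methylthio group was expected to be a weaker donor, polarizable and able to lower the empty orbital of the alkyne. The forecaster thought that this soft, accepting character would help the bond pattern and that the methylthio member should come lowest.

Now to the energies. The setting, unless another is named: electronic energy, ωB97M-V/def2-TZVP//B3LYP-D3(BJ)/def2-SVP, the gas phase, with a barrier measured from the separated molecules.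

The blind forecast that the barriers would rise in the order the methylthio member, the methoxymethyl member, the ethyl member and the methoxy member does not hold: in rising order of the barrier in electronic energy above the separated molecules at ωB97M-V/def2-TZVP//B3LYP-D3(BJ)/def2-SVP in the gas phase: the methylthio member, 8.3 kcal/mol; the methoxymethyl member, 9.6 kcal/mol, and the methoxy member, 10.4 kcal/mol, about the same; the ethyl member, 11.6 kcal/mol. Across the four members the calculation spans a range of 3.3 kcal/mol between the lowest and the highest value of the barrier in electronic energy above the separated molecules at ωB97M-V/def2-TZVP//B3LYP-D3(BJ)/def2-SVP in the gas phase in the series.

Next, take the energy of the whole reaction. In rising order of the reaction energy in electronic energy between the separate, relaxed molecules of the two sides at ωB97M-V/def2-TZVP//B3LYP-D3(BJ)/def2-SVP in the gas phase: the methoxy member, -58.0 kcal/mol; the methoxymethyl member, -55.7 kcal/mol, and the methylthio member, -55.3 kcal/mol, about the same; the ethyl member, -52.8 kcal/mol.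

What about the geometry at the saddle point? In rising order of the length of O5-C2 at the transition state: the methylthio member, 2.18 Å; the methoxymethyl member, 2.22 Å, and the ethyl member, 2.24 Å, about the same; the methoxy member, 2.36 Å. The partner distance appears as C4-C1 at 2.24 Å at the transition state of the methylthio member and C4-C1 at 2.20 Å at the transition state of the methoxymethyl member. The remaining two structures have C4-C1 at 2.18 Å at the transition state of the ethyl member and C4-C1 at 2.15 Å at the transition state of the methoxy member.

A word on terms comes in here: by bond order is meant the Wiberg bond order in the IAO basis, at B3LYP-D3(BJ)/def2-SVP. How far have the bonds come at the saddle point? The transition state is early in all four members. Member by member, C4-C1 has made 30% of its change in bond order at the transition state of the methylthio member, and O5-C2 has made 25% of its change in bond order. For the oxygen-bound group, C4-C1 has made 32% of its change in bond order at the transition state of the methoxy member, and O5-C2 has made 21% of its change in bond order. With the ethyl group, C4-C1 has made 33% of its change in bond order at the transition state of the ethyl member, and O5-C2 has made 24% of its change in bond order. Lastly, C4-C1 has made 32% of its change in bond order at the transition state of the methoxymethyl member, and O5-C2 has made 24% of its change in bond order.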